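`CC(C)[C:2](/[CH:7]=[N:1]/C)=[C:8](C)[CH3:4]>>CC(C)/[C:2](=[CH:7]/[NH:1]C)[C:8](C)=[CH2:4]`

`C/[N:1]=[CH:7]/[C:2](C#N)=[C:8](C)[CH3:4]>>C[NH:1]/[CH:7]=[C:2](/C#N)[C:8](C)=[CH2:4]`

One class holds both reactions shown: taken from left to right as drawn, either one is a [1,5] sigmatropic shift of hydrogen from a methyl group, cis to the imine carbon and facing the lone pair of nitrogen, to the nitrogen of a 1-azadiene, giving a dienamine.

Same in the isopropyl member and the cyano member: the chain N1, C7, C2, C8, C4, with a methyl group on N1 and another on C8. Left-hand side of each: the azadiene, with N1 double-bonded to C7 and C2 double-bonded to C8, while C4 is a methyl group that carries H4. Right-hand side of each: the dienamine, with the former H4 on N1 and C4 as a methylene end on C8.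

Bond changes, the same for both members: H4-N1 is a new bond and H4-C4 is lost. C4-C8 rises to a double bond, and so does C2-C7. C8-C2 drops to a single bond, and so does C7-N1.

The one changed group stands on C2: an isopropyl group in the isopropyl member, a cyano group in the cyano member. It is on C2 on both sides of each reaction, so it sits directly on an atom whose bonds change. C2 is the middle atom of the chain, two bonds from N1 and two bonds from C4, the atoms that hold H4 on the two sides.

The four numbers rest on the structures optimised at B3LYP-D3(BJ)/def2-SVP, on which the harmonic frequencies are computed at the same level; two reaction energies within 1.0 kcal/mol of each other are too close to call; otherwise the more negative one is named as the lower; either member's reaction energy is a difference between the reactant and the product, each at its lowest located minimum: right-hand side less left-hand side; neither the level nor the medium changes: each number is a reaction energy at B3LYP-D3(BJ)/def2-SVP in the gas phase; in the free energies the temperature is 298.15 K and each molecule is an ideal gas at 1 atm.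

In electronic energy the isopropyl member shows a reaction energy of 2.7 kcal/mol, the cyano member one of 0.0 kcal/mol; the cyano member's reaction energy is the lower of the two, by 2.7 kcal/mol.

The isopropyl member has a reaction energy of 5.1 kcal/mol in free energy, the cyano member one of 1.1 kcal/mol: a difference of 4.0 kcal/mol, and the cyano member lies lower.

The difference, the cyano member's reaction energy less the isopropyl member's, is itself a reaction energy: that of a formal exchange, the cyano member's reaction run forwards and the isopropyl member's run backwards.

The step from electronic energy to free energy changes the reaction energy of the isopropyl member by +2.4 kcal/mol and that of the cyano member by +1.1 kcal/mol; the difference reads -2.7 kcal/mol in electronic energy and -4.0 kcal/mol in free energy and so changes by 1.3 kcal/mol.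

From 120 reactions of this class 146 pairs were formed and counted: the median shift of a reaction energy is 1.1 kcal/mol in size, the median change of a difference 0.5 kcal/mol; eight in ten differences change by 0.9 kcal/mol or less; of 95 pairs with a lower member in electronic energy, that member is still the lower in free energy in 80, the other one in none, and the call is too close in 15; this pair is one of the pairs counted for the class.

On a further pair from this class, the difference in electronic energy serves as the estimate in free energy, to within 0.9 kcal/mol eight times out of ten; of the 95 ranked pairs the ranking survives in 80; a difference changes by 0.5 kcal/mol in the median, a reaction energy on its own shifts by 1.1 kcal/mol: at least twice as much; what is measured is the change of the kind of energy, not the error of the harmonic treatment.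

This pair: a change of 1.3 kcal/mol in the difference, outside the 0.9 kcal/mol that covers eight pairs in ten; in electronic energy as in free energy, the lower reaction energy belongs to the cyano member.

How often such an estimate holds was counted on some computed cases of the class; for further cases it may hold less often.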